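Question: how high is the barrier of the step below, and what becomes of that number as the kind of energy changes?

Answer: the reaction as drawn is `Fc1ccccc1[C:9]([CH:7]=[C:4]=[O:1])=[O:6].C[C:2]#[CH:3]>>C[c:2]1[o:6][c:9](-c2ccccc2F)[cH:7][c:4](=[O:1])[cH:3]1`. In the ketene, C4 carries O1 and is doubly bonded to C7; C7 is bonded to C9, and C9 carries the carbonyl oxygen O6 and the fluorophenyl ring. In the alkyne, C2 carries the methyl group and C3 carries a hydrogen. Two bonds form, O6-C2 and C4-C3. O6-C9 and C7-C4 each drop to a single bond, C9-C7 rises to a double bond, and the triple bond C2-C3 ends as a double bond. The product has a six-membered ring holding one oxygen atom. As drawn, from left to right, this step is a [4+2] cycloaddition of an alpha-oxoketene with an alkyne to a 4H-pyran-4-one.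

Two things are open. How high is the saddle point between these two ends? And how far does its number move from one kind of energy to the next?

For the figures that come, barriers are counted from the separated molecules; unless something else is named they are given in electronic energy, in the gas phase, at ωB97M-V/def2-TZVP//B3LYP-D3(BJ)/def2-SVP. Starting from the bare electronic energy, the step has a 20.6 kcal/mol barrier in electronic energy above the separated molecules at ωB97M-V/def2-TZVP//B3LYP-D3(BJ)/def2-SVP in the gas phase. Zero-point energy comes in next, and the step has a 21.5 kcal/mol barrier in electronic energy with zero-point energy above the separated molecules at ωB97M-V/def2-TZVP//B3LYP-D3(BJ)/def2-SVP in the gas phase. Enthalpy is the following kind, with a 20.9 kcal/mol barrier in enthalpy above the separated molecules at ωB97M-V/def2-TZVP//B3LYP-D3(BJ)/def2-SVP in the gas phase.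

What does free energy do to the number? Going from electronic energy to free energy (harmonic, 1 atm) at B3LYP-D3(BJ)/def2-SVP in the gas phase raises the barrier, counted from the separated molecules, by 12.3 kcal/mol. The step then has a 32.9 kcal/mol barrier in free energy (harmonic, 1 atm) above the separated molecules at ωB97M-V/def2-TZVP//B3LYP-D3(BJ)/def2-SVP in the gas phase.

The low modes can be treated in another way. The treatment after Grimme places the entropy of each vibration between that of a harmonic oscillator and that of a free rotor, closer to the rotor the softer the vibration, while zero-point energy and enthalpy stay harmonic. Under that treatment the step has a 33.4 kcal/mol barrier in free energy (low modes after Grimme, 1 atm) above the separated molecules at ωB97M-V/def2-TZVP//B3LYP-D3(BJ)/def2-SVP in the gas phase.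

What does the standard state change? With harmonic modes the step has a 31.1 kcal/mol barrier in free energy (harmonic, 1 M) above the separated molecules at ωB97M-V/def2-TZVP//B3LYP-D3(BJ)/def2-SVP in the gas phase. With the low modes after Grimme it has a 31.5 kcal/mol barrier in free energy (low modes after Grimme, 1 M) above the separated molecules at ωB97M-V/def2-TZVP//B3LYP-D3(BJ)/def2-SVP in the gas phase.

Where does the step lead? The path has a reaction energy of -52.8 kcal/mol in electronic energy between the minima at the two ends of the path at ωB97M-V/def2-TZVP//B3LYP-D3(BJ)/def2-SVP in the gas phase. The step shows a reaction energy of -57.1 kcal/mol in electronic energy between the minima at the two ends of the path at B3LYP-D3(BJ)/def2-SVP in the gas phase.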